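Notes to self on this saddle point. The ring to hold in mind is the one the reacting atoms make at the saddle point of `N#C[C:6]1=[CH:4]C[CH:8]=[CH:5]1.CCOC(=O)[C:1]#[CH:9]>>CCOC(=O)[C:1]1=[CH:9][C@@H:4]2C[C@H:8]1[CH:5]=[C:6]2C#N`: six atoms, with C4, C6, C5 and C8 from `N#CC1=CCC=C1` and C1 and C9 from `C#CC(=O)OCC`.

Reading the drawing: the diene has double bonds C4-C6 and C5-C8, joined through C6-C5, and a methylene carbon links C4 and C8 to close the carbon ring. The cyano group stands on C6. On the alkyne side, C1 carries the ester group and C9 carries a hydrogen. Two bonds form: C4-C9 and C8-C1. C4-C6 drops to a single bond, and so does C5-C8. C6-C5 rises to a double bond, and C9-C1 goes from triple to double. In the product the methylene carbon is a bridge between C4 and C8. As drawn, from left to right, this step is a Diels-Alder reaction with an alkyne as the dienophile. Turning an acyl group about its bond to the alkyne carbon can give more than one saddle point, and only one of them is given here, so its barrier is not shown to be the lowest; in a check of twelve reactions of ester and ketone alkynes (b3lyp-d3bj with def2-svp, three starts each, one group turned) two or three were found, the next about as high as the lowest on ten.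

The saddle point and the minima on both sides were optimised at B3LYP-D3(BJ)/def2-SVP, and every other level here is a single point on those structures. What is open: how high is this saddle point, how much energy does the step release, and how far do these numbers differ from level to level?

The level is B3LYP-D3(BJ)/def2-SVP in the gas phase, the energies are given in electronic energy and a barrier is counted from the separated molecules, unless something else is named. The geometry's own level comes with a 9.5 kcal/mol barrier in electronic energy above the separated molecules at B3LYP-D3(BJ)/def2-SVP in the gas phase. For the step as a whole, the calculation finds a reaction energy that comes to -44.4 kcal/mol in electronic energy between the separate, relaxed molecules of the two sides at B3LYP-D3(BJ)/def2-SVP in the gas phase.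

Now the basis set changes. Here the saddle point stands at an 8.2 kcal/mol barrier in electronic energy above the separated molecules at B3LYP-D3(BJ)/6-31G(d)//B3LYP-D3(BJ)/def2-SVP in the gas phase. The two sides of the step are separated by a reaction energy that comes to -45.5 kcal/mol in electronic energy between the separate, relaxed molecules of the two sides at B3LYP-D3(BJ)/6-31G(d)//B3LYP-D3(BJ)/def2-SVP in the gas phase. With B3LYP-D3(BJ)/def2-SVP as the reference, B3LYP-D3(BJ)/6-31G(d)//B3LYP-D3(BJ)/def2-SVP gives a barrier, counted from the separated molecules, that is 1.3 kcal/mol lower, in electronic energy in the gas phase.

Keeping that basis set, I turn to another functional. On the same geometries there is a 12.7 kcal/mol barrier in electronic energy above the separated molecules at M06-2X/6-31G(d)//B3LYP-D3(BJ)/def2-SVP in the gas phase. For the whole step there is a reaction energy that comes to -46.9 kcal/mol in electronic energy between the separate, relaxed molecules of the two sides at M06-2X/6-31G(d)//B3LYP-D3(BJ)/def2-SVP in the gas phase. With B3LYP-D3(BJ)/def2-SVP as the reference, M06-2X/6-31G(d)//B3LYP-D3(BJ)/def2-SVP gives a barrier, counted from the separated molecules, that is 3.2 kcal/mol higher, in electronic energy in the gas phase.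

Back on the original basis set, one level remains. On those geometries it comes out with a 14.0 kcal/mol barrier in electronic energy above the separated molecules at ωB97X-D/def2-SVP//B3LYP-D3(BJ)/def2-SVP in the gas phase. Across the step, this level has a reaction energy that comes to -49.4 kcal/mol in electronic energy between the separate, relaxed molecules of the two sides at ωB97X-D/def2-SVP//B3LYP-D3(BJ)/def2-SVP in the gas phase. With B3LYP-D3(BJ)/def2-SVP as the reference, ωB97X-D/def2-SVP//B3LYP-D3(BJ)/def2-SVP gives a barrier, counted from the separated molecules, that is 4.5 kcal/mol higher, in electronic energy in the gas phase.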